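`N[C:9]1([OH:5])C(N[C:2](O)=[O:4])C[CH2:1]1`

Notes to self on one ring-expansion step. Bookkeeping of the bonds: C2-C1 forms, O4-H5 forms, C1-C9 breaks, O5-H5 breaks. The reaction with its labels is `N[C:9]1([OH:5])C(N[C:2](O)=[O:4])C[CH2:1]1>>N[C:9](C1C[CH2:1][C:2](O)([OH:4])N1)=[O:5]`.

Reading the reactant `N[C:9]1([OH:5])[CH2:1]CC1N[C:2](=[O:4])O`: a four-membered carbon ring. C9 is a ring carbon that carries an amino group and the hydroxyl group O5-H5. The neighbouring ring carbon carries a nitrogen, and that nitrogen is bonded to C2, the carbon of a carbamic acid group whose doubly bonded oxygen is O4. C1 is the ring methylene bonded to C9.

What happens as drawn: C1 lets go of C9 and attaches to C2. H5 leaves O5 and ends up on O4. C9-O5 rises to a double bond, so C9 ends as the carbon of a primary amide hanging outside the ring. C2-O4 drops to a single bond, so C2 ends with two hydroxyl groups. The product `N[C:9](=[O:5])C1C[CH2:1][C:2](O)([OH:4])N1` has a five-membered ring that holds one nitrogen, with C1 and C2 as ring neighbours.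

At the saddle point the reacting atoms form a ring of six atoms: C1, C2, O4, H5, O5, C9.

The saddle point and the minima on both sides were optimised at B3LYP-D3(BJ)/def2-SVP; every other level is a single point on those geometries. Convention for everything below: energies are given in electronic energy at B3LYP-D3(BJ)/def2-SVP in the gas phase, unless something else is named, and a barrier is counted from the minimum at the reactant end of the path.

Questions I want answered. What does the dispersion term do to this barrier? What does a change to each of the two other levels with their own basis set do to it? How high is the barrier at each level?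

Dispersion term to begin with: at B3LYP-D3(BJ)/def2-SVP, in electronic energy, the D3(BJ) dispersion term lowers the barrier, counted from the minimum at the reactant end of the path, by 1.9 kcal/mol.

Next level in the series: going from B3LYP-D3(BJ)/def2-SVP to M06-2X/def2-TZVP//B3LYP-D3(BJ)/def2-SVP, in electronic energy in the gas phase, raises the barrier, counted from the minimum at the reactant end of the path, by 7.2 kcal/mol.

And the remaining level: going from B3LYP-D3(BJ)/def2-SVP to ωB97M-V/def2-TZVP//B3LYP-D3(BJ)/def2-SVP, in electronic energy in the gas phase, raises the barrier, counted from the minimum at the reactant end of the path, by 6.8 kcal/mol.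

Now the barriers themselves, same order of levels, worth keeping side by side for later: on the geometries optimised at B3LYP-D3(BJ)/def2-SVP, the saddle point's and those of the minima on both sides, the barrier in electronic energy above the minimum at the reactant end of the path in the gas phase comes to 57.9 kcal/mol at B3LYP-D3(BJ)/def2-SVP, 59.8 kcal/mol at B3LYP/def2-SVP, 65.1 kcal/mol at M06-2X/def2-TZVP and 64.7 kcal/mol at ωB97M-V/def2-TZVP.

Reaction energies, kept apart from the barriers. At the geometry's own level the step comes with a -7.2 kcal/mol reaction energy in electronic energy between the minima at the two ends of the path at B3LYP-D3(BJ)/def2-SVP in the gas phase. Leaving the dispersion term out, the calculation has a -6.7 kcal/mol reaction energy in electronic energy between the minima at the two ends of the path at B3LYP/def2-SVP//B3LYP-D3(BJ)/def2-SVP in the gas phase. The third level in the series yields a -8.0 kcal/mol reaction energy in electronic energy between the minima at the two ends of the path at M06-2X/def2-TZVP//B3LYP-D3(BJ)/def2-SVP in the gas phase. The fourth one closes the set with a -8.6 kcal/mol reaction energy in electronic energy between the minima at the two ends of the path at ωB97M-V/def2-TZVP//B3LYP-D3(BJ)/def2-SVP in the gas phase.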